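`CC(=O)[N-:3][N+:8](C)=[CH2:4].C=CC[CH:9]=[CH2:5]`

Student: When somebody quotes "the barrier" for this cycloaddition, which number do they mean?

Tutor: Let us begin with the bonds. Two new bonds have to be made: C4-C5 forms and N3-C9 forms. Nothing is broken outright. In the drawing C4-N8 drops to a single bond, and C5-C9 drops to a single bond as well. The partners are `CC(=O)[N-:3][N+:8](C)=[CH2:4]` and `C=CC[CH:9]=[CH2:5]`. In the former, N3 carries a formal negative charge and an acetyl group, N8 carries a formal positive charge and a methyl group, and C4 is a methylene end. In the latter, C5 is a terminal methylene and C9 bears the chain that leads on to the other, untouched vinyl group. Joining the three atoms C4, N8, N3 to the two atoms C5 and C9 gives `C=CC[C@H:9]1[N:3](C(C)=O)[N:8](C)[CH2:4][CH2:5]1`, which holds a five-membered ring. The calculation locates the saddle point in the exo shape.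

That is the step. What remains open is the height. How high is the saddle point, and above what? Does the number stay put when the same geometries are evaluated with other methods, or placed in a continuum?

A convention comes before any number: the level is ωB97M-V/def2-TZVP//B3LYP-D3(BJ)/def2-SVP in the gas phase and the energies are given in electronic energy, unless something else is named; a barrier is counted from the separated molecules. With it in place, the calculation finds a barrier in electronic energy above the separated molecules at ωB97M-V/def2-TZVP//B3LYP-D3(BJ)/def2-SVP in the gas phase that comes to 11.1 kcal/mol.

Now the starting point of the count. Two molecules that meet form a complex on the way to the saddle point, and this complex is a zero of its own. From there the climb comes out as a barrier in electronic energy above the complex of the two partners at ωB97M-V/def2-TZVP//B3LYP-D3(BJ)/def2-SVP in the gas phase that comes to 11.0 kcal/mol. How do the two zeros lie at the method that produced the geometries? There, counted from the complex of the two partners the barrier in electronic energy at B3LYP-D3(BJ)/def2-SVP in the gas phase is 1.8 kcal/mol higher than counted from the separated molecules. One caution: in a basis of this size each partner borrows the other's basis functions once the two are close, which lowers the complex and the transition state by a few kcal/mol against the separated molecules (basis-set superposition).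

Next, the method. The structures are held fixed and only the energy evaluation is exchanged; then the barrier in electronic energy above the separated molecules in the gas phase, always with the saddle point and the minima on both sides as optimised at B3LYP-D3(BJ)/def2-SVP, comes to 5.4 kcal/mol at B3LYP-D3(BJ)/def2-SVP, 5.4 kcal/mol at B3LYP-D3(BJ)/6-31G(d), 8.0 kcal/mol at ωB97X-D/def2-SVP, 11.3 kcal/mol at ωB97X-D/def2-TZVP and 11.1 kcal/mol at ωB97M-V/def2-TZVP. Against the geometry's own method each entry is a shift. To start with the other basis set, going from B3LYP-D3(BJ)/def2-SVP to B3LYP-D3(BJ)/6-31G(d)//B3LYP-D3(BJ)/def2-SVP, in electronic energy in the gas phase, moves the barrier, counted from the separated molecules, by 0.0 kcal/mol, which counts as about the same. With the functional exchanged, going from B3LYP-D3(BJ)/def2-SVP to ωB97X-D/def2-SVP//B3LYP-D3(BJ)/def2-SVP, in electronic energy in the gas phase, raises the barrier, counted from the separated molecules, by 2.6 kcal/mol. With both exchanged, going from B3LYP-D3(BJ)/def2-SVP to ωB97X-D/def2-TZVP//B3LYP-D3(BJ)/def2-SVP, in electronic energy in the gas phase, raises the barrier, counted from the separated molecules, by 5.8 kcal/mol.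

What is left is the question of the continuum. Going from the gas phase to a conductor-like polarizable continuum model of toluene at B3LYP-D3(BJ)/def2-SVP, in electronic energy, moves the barrier, counted from the separated molecules, by 0.9 kcal/mol, which counts as about the same, and going from the gas phase to the SMD (solvation model based on density) continuum model of toluene at B3LYP-D3(BJ)/def2-SVP, in electronic energy, moves the barrier, counted from the separated molecules, by 0.6 kcal/mol, which counts as about the same. Going from the gas phase to a conductor-like polarizable continuum model of acetonitrile at B3LYP-D3(BJ)/def2-SVP, in electronic energy, raises the barrier, counted from the separated molecules, by 1.5 kcal/mol, and going from the gas phase to the SMD (solvation model based on density) continuum model of acetonitrile at B3LYP-D3(BJ)/def2-SVP, in electronic energy, moves the barrier, counted from the separated molecules, by 1.0 kcal/mol, which counts as about the same.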